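I start with what is drawn. The reactant is `C/[CH:7]=[C:8](\C)[CH2:5][N:6](C)[NH2:1]`. C7 is an alkene carbon with one hydrogen and one methyl group. C8 is its alkene partner and carries a methyl group and the methylene C5. C5 is bonded to N6. N6 carries a methyl group and the terminal nitrogen N1. N1 holds H1 and one further hydrogen.

Now the products. I see `C[CH2:7][C:8](C)=[CH2:5]` and `[H]/[N:1]=[N:6]/C`. So the molecule splits into two parts. C7-H1 forms. N1-H1 breaks. C5-N6 breaks. C8-C7 drops to a single bond. C5-C8 rises to a double bond. N6-N1 rises to a double bond. I count the reacting atoms: N1, H1, C7, C8, C5, N6. At the transition state they form a ring of six atoms.

What would one expect from this alone? The forecaster pictured one cyclic transition state with no intermediate, so it expected a path in a single stage. The forecaster reasoned that the nitrogen-nitrogen bond is upgraded and a weak carbon-nitrogen bond is traded for a carbon-hydrogen bond. The forecaster thought the methyl groups on C7, C8 and N6 should help as well. The forecaster judged the hydrazine case to be easier than related fragmentations of ethers or hydrocarbons, so it expected a correspondingly reduced barrier. The forecaster assumed that the hydrogen transfer sets the timing. The forecaster pictured a still long new bond to C7, a stretching N1-H1 and a lengthened C5-N6, and it judged the transition state to be central. The forecaster concluded that N1-H1 would change before C7-H1.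

Now I walk the path. I fix my conventions once: energies are given in electronic energy at B3LYP-D3(BJ)/def2-SVP in the gas phase, unless something else is named, and a barrier is counted from the minimum at the reactant end of the path. Also, by bond order is meant the Wiberg bond order in the IAO basis.

I begin at the reactant end of the stretch. I look at where H1 stands between N1 and C7, and at C5-N6. In the calculation, at 1% of the stretch of the path in which the bonds change the electronic energy at B3LYP-D3(BJ)/def2-SVP in the gas phase is 17.4 kcal/mol above the minimum at the reactant end of the path, with C7-H1 at 2.18 Å (bond order 0.02), N1-H1 at 1.03 Å (0.89), C5-N6 at 1.63 Å (0.88).

Next I go to the middle of the stretch. I watch the same three bonds again. There, at 50% of that stretch the energy is 42.5 kcal/mol, with C7-H1 at 1.60 Å (bond order 0.23), N1-H1 at 1.15 Å (0.66), C5-N6 at 2.28 Å (0.39).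

Where does the top lie? The transition state comes at 53% of the stretch of the path in which the bonds change. On its position, the blind forecast that the transition state would be central holds: judged by how far the bond changes have come, the transition state is central.

How high is the top? The path's own summit is a 43.2 kcal/mol barrier in electronic energy above the minimum at the reactant end of the path at B3LYP-D3(BJ)/def2-SVP in the gas phase. Single points on the same geometries yield a 52.0 kcal/mol barrier in electronic energy above the minimum at the reactant end of the path at ωB97M-V/def2-TZVP//B3LYP-D3(BJ)/def2-SVP in the gas phase. For the height, the blind forecast of 32.0 kcal/mol for the barrier in electronic energy above the minimum at the reactant end of the path at B3LYP-D3(BJ)/def2-SVP in the gas phase was 11.2 kcal/mol too low.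

How many stages are there? The blind forecast that the path would run in one stage holds: the path has a single stage.

What about the hydrogen's two bonds? The computed path says that N1-H1 reaches half of its change at 55% of the stretch of the path in which the bonds change, and C7-H1 reaches half of its change at 56% of that stretch. As to the sequence, the blind forecast that N1-H1 would change before C7-H1 along the path stays open: the calculation does not settle it.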